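As drawn, the two reactions are `C=C[N:7]=[N+:4]=[N-:1].FC(F)C[C:5]#[CH:2]>>C=C[n:7]1[n:4][n:1][cH:2][c:5]1CC(F)F` for the vinyl member and `CC(C)[N:7]=[N+:4]=[N-:1].FC(F)C[C:5]#[CH:2]>>CC(C)[n:7]1[n:4][n:1][cH:2][c:5]1CC(F)F` for the isopropyl member. Both use the same partner, `[CH:2]#[C:5]CC(F)F`, and the one difference is the group on N7 of the azide. In the vinyl member the carbon bound to N7 is part of a carbon-carbon double bond; in the isopropyl member it is a saturated carbon with two methyl groups. N7-C5 forms, and N1-C2 forms in the same step, at the other end of the azide chain. The varied group therefore stands directly on an atom that receives a new bond. Each product holds a five-membered ring of three nitrogens and two carbons.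

What does replacing the vinyl group by the isopropyl group do to the barrier? Does the exchange show at N7-C5, on the atom that carries the group, or at N1-C2? What happens to the charges on the azide nitrogens?

What follows is electronic energy at ωB97M-V/def2-TZVP on geometries from B3LYP-D3(BJ)/def2-SVP in the gas phase, with each barrier counted from the separated molecules, wherever nothing else is named. For the exchange of groups, the calculation finds that going from the vinyl member to the isopropyl member lowers the barrier in electronic energy above the separated molecules at ωB97M-V/def2-TZVP//B3LYP-D3(BJ)/def2-SVP in the gas phase by 1.2 kcal/mol, from 20.3 kcal/mol to 19.1 kcal/mol.

By bond order is meant the Wiberg bond order in the IAO basis, by charge the IAO charge, at B3LYP-D3(BJ)/def2-SVP. Along the reaction path, the transition state is early in both members. Taking the two new bonds in each member, N7-C5 at the transition state of the vinyl member, 2.22 Å, is longer than N1-C2, 2.12 Å, and N7-C5 at the transition state of the isopropyl member, 2.21 Å, is longer than N1-C2, 2.14 Å. Between the members, the two members are about the same in the N7-C5 distance, the N1-C2 distance and the charge on C2, all at the transition state. How far has each new bond come? At the transition state of the vinyl member, N1-C2 and N7-C5 are about equally far along, and at the transition state of the isopropyl member, N1-C2 and N7-C5 are about equally far along.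

The end of the step can be set side by side as well: the reaction energy in electronic energy between the separate, relaxed molecules of the two sides at ωB97M-V/def2-TZVP//B3LYP-D3(BJ)/def2-SVP in the gas phase for the vinyl member, -71.8 kcal/mol, is higher than that for the isopropyl member, -75.7 kcal/mol. The geometry calculation gives a second pair of barriers, and the barrier in electronic energy above the separated molecules at B3LYP-D3(BJ)/def2-SVP in the gas phase for the vinyl member, 14.0 kcal/mol, is higher than that for the isopropyl member, 12.1 kcal/mol.

The two ends of the azide chain remain, N7 and N1. On the atom that carries the group, the charge on N7 at the transition state of the isopropyl member, -0.21 e, is more negative than that at the transition state of the vinyl member, -0.18 e. At the other end of the chain, the charge on N1 at the transition state of the vinyl member, -0.13 e, is more positive than that at the transition state of the isopropyl member, -0.17 e.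

Does the charge on N1 go along with the barrier in this pair?

In this pair the lower barrier in electronic energy above the separated molecules at ωB97M-V/def2-TZVP//B3LYP-D3(BJ)/def2-SVP in the gas phase goes with the more negative charge on N1 at the transition state.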